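`c1c([c:7](ccc1NC(c1c(F)cccc1)=O)[NH:8][C:1]([c:5]1[o:6]cc[cH:4]1)=[O:3])C`

The part that moves is the bond C1-N8, which joins the carbonyl carbon C1 to the amide nitrogen N8. It sits in this amide: `c1c([c:7](ccc1NC(c1c(F)cccc1)=O)[NH:8][C:1]([c:5]1[o:6]cc[cH:4]1)=[O:3])C` No bond forms or breaks: this is a turn about the bond from carbon to nitrogen of an N-aryl amide. On C1 sit the carbonyl oxygen O3 and a furan ring, attached through C5, with the ring oxygen O6 beside that carbon. On N8 sit the hydrogen H8 and a benzene ring, attached through C7; a methyl group stands on the ring carbon beside C7, and a fluorobenzoyl amino group stands further round the ring. OrbMol v2 (a neural network potential) supplied both energies and geometries. The drawing leaves several matters open. Does the benzene ring stay put while the amide turns? Does C1-N8 stretch at the top? Does the nitrogen stay flat on the way up? Does the furan ring keep to the carbonyl plane? What becomes of the contact between H8 and O6? What is the barrier, and where does the final form lie?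

The torsions come first, with the carbonyl as the reference for both substituents of N8. The side of O3 is held by C7 in the form it leaves and by H8 in the form it reaches. In the form it leaves the torsion O3-C1-N8-H8 is about 180°, at the saddle point 70°, in the form it reaches about 5°. The torsion angle O3-C1-N8-C7 moves from about 0° through -62° in the transition structure to about -155°. At the transition state C7 and H8 straddle the carbonyl plane and lean toward O3. The group joined through C7-N8 turns as well. The bonds around the moving part follow. At the saddle point C1-N8 is 1.44 Å; it is 1.36 Å in the form it leaves and 1.37 Å in the form it reaches. The nitrogen is read through its three bonds, to C1, C7 and H8. The sum of the three bond angles at N8 is 360° in the form it leaves, about 340° at the saddle and 357° in the form it reaches. The furan side is read in two ways. C1-C5 comes to 1.46 Å in the transition structure, against 1.48 Å in the form it leaves and 1.48 Å in the form it reaches. The departure from flat about C1-C5 reads about 0° in the transition state, against about 0° in the form it leaves and about 20° in the form it reaches. The last question of shape concerns the contact reaching across the amide. The distance H8···O6 passes from 2.2 Å in the form it leaves to 3.3 Å at the transition state and to 3.8 Å in the form it reaches. OrbMol v2 mimics ωB97M-V/def2-TZVPD. The energies of this path come last. Energies are gas-phase electronic energy, measured from the first minimum. The path crosses a 17.5 kcal/mol barrier. The path started from a single initial conformer. From the far side, the same summit stands at 12.6 kcal/mol for the reverse step. Counted from the start, the final form is 4.9 kcal/mol higher. Only one of the two ways over the top was computed.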